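Let's take this case slowly, and begin where the forecaster began. What could it see? It had the two structures, the bonds that change, the level and the medium. What could it not see? It had no number from the calculation: no energy, no length, no bond order.

Here is the step as drawn: `C/[C:8](=[CH:6]/[C:3](CC#N)=[O:7])[O:4][SiH3:1]>>C[C:8](/[CH:6]=[C:3](/CC#N)[O:7][SiH3:1])=[O:4]`.

As drawn, from left to right, this step is a 1,5-shift of a silyl group between the two oxygens of a silyl enol ether of a 1,3-dicarbonyl compound.

Read the left side first. Silicon sits on O4, and O4 is joined to C8, which carries the methyl group and a double bond to C6. C3 carries the cyanomethyl group and a double bond to O7. On the right side silicon sits on O7. So O7-Si1 forms and O4-Si1 breaks. In the same step C8-O4 rises to a double bond, C3-C6 rises to a double bond, and C6-C8 and O7-C3 each drop to a single bond.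

Now think along with the forecaster. The forecaster pictured the silicon bridging the two oxygens. The forecaster reasoned that a cyclic, well organized shift with no charge separation should be fairly easy. It thought that a small silyl group would accept a fifth contact readily, and that the barrier would stay moderate. The forecaster judged that the methyl group on C8 would favour the enol ether on its side. It reasoned that the cyanomethyl group on C3 would slightly disfavour the enol ether next to it. The forecaster concluded that the conjugated backbone would make the two ends nearly equivalent, and that the transition state would be central. It expected both silicon-oxygen contacts to be long for a covalent bond, with the breaking O4-Si1 a little shorter than the forming O7-Si1.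

Now to the calculation, and to the geometry. Where does the silicon start and finish? The optimised structures have O4-Si1 at 1.72 Å at the reactant end of the path and O7-Si1 at 1.73 Å at the product end of the path.

What about the saddle point between them? There the calculation has O7-Si1 at 1.91 Å at the transition state, and the forecast of 1.98 Å for O7-Si1 was 0.07 Å too long, which counts as a hit. The contact to the departing oxygen comes in as O4-Si1 at 1.91 Å. The forecast of 1.93 Å for O4-Si1 was 0.02 Å too long, which counts as a hit.

How far have the bonds come? The bond orders are of Wiberg's kind, in the IAO basis and the charges are IAO charges, at B3LYP-D3(BJ)/def2-SVP. Around the silicon you find an O7-Si1 bond order of 0.46 at the transition state and an O4-Si1 bond order of 0.47. Along the carbon backbone the saddle point has a C3-C6 bond order of 1.39 and a C6-C8 bond order of 1.32. The two carbon-oxygen links show a C8-O4 bond order of 1.41 and an O7-C3 bond order of 1.38.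

Now measure the progress. O7-Si1 has covered 61% of the way to its product bond order, and O4-Si1 has covered 42% of the way to its product bond order. On average the two forming and breaking bonds stand at 51% of their change in bond order, with a synchronicity of 0.82 at the transition state.

So what does this saddle point look like as a whole? The blind forecast that the transition state would be central holds: this is a central transition state.

That leaves the energy. Energies are given in electronic energy at B3LYP-D3(BJ)/def2-TZVP//B3LYP-D3(BJ)/def2-SVP in the gas phase, unless something else is named, and a barrier is counted from the minimum at the reactant end of the path. The path runs in one stage. Between its two ends the calculation has a reaction energy of 0.9 kcal/mol in electronic energy between the minima at the two ends of the path at B3LYP-D3(BJ)/def2-TZVP//B3LYP-D3(BJ)/def2-SVP in the gas phase.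

And how high is the climb? It comes out as a 5.8 kcal/mol barrier in electronic energy above the minimum at the reactant end of the path at B3LYP-D3(BJ)/def2-TZVP//B3LYP-D3(BJ)/def2-SVP in the gas phase. The blind forecast of 17.0 kcal/mol for the barrier in electronic energy above the minimum at the reactant end of the path at B3LYP-D3(BJ)/def2-TZVP//B3LYP-D3(BJ)/def2-SVP in the gas phase was 11.2 kcal/mol too high.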